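The bonds at stake stand in this reaction: `[cH:4]1c(C(=O)N(c2ccccc2)C)c(O)c2ccc(cc2[n:6]1)C(F)(F)F.[CH3:8][Br:1]>>c1(cc2[n+:6]([CH3:8])[cH:4]c(C(=O)N(c3ccccc3)C)c(O)c2cc1)C(F)(F)F.[Br-:1]`. N6-C8 forms and C8-Br1 breaks. As drawn, the step is an SN2 attack on an alkyl halide by the ring nitrogen of a pyridine-type heteroarene. In the substrate N6 is a ring nitrogen with no formal charge, and C8 is the methyl carbon bonded to Br1; in the products N6 carries C8 and a positive formal charge, and Br1 stands alone as bromide.

A sceptic wants to know what a single figure for this step is worth. How high is the saddle point? In which kind of energy is that height given? And what is its zero: do the substrate and the bromomethane stand apart, or in contact with each other?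

Before any height comes the convention: gas-phase electronic energy is meant, counted from the isolated molecules, if nothing else is said. Coordinates and energies are those of OrbMol v2 (a neural network potential). On that footing the step has a barrier of 25.4 kcal/mol in electronic energy above the separate molecules. One starting conformer underlies the barrier.

Is electronic energy enough, though? Vibrations are left out of it, and the next kind of energy to examine is free energy, with its low modes treated after Grimme. In that treatment each vibration's entropy lies between that of a harmonic oscillator and that of a free rotor, the softer vibration standing closer to the rotor, while zero-point energy and enthalpy stay harmonic. The barrier counted from the separate molecules climbs by 12.6 kcal/mol when free energy (low modes treated after Grimme, at 298 K and 1 atm) takes the place of electronic energy. The step then has a barrier of 38.0 kcal/mol in free energy above the separate molecules.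

That leaves the zero, and the substrate and the bromomethane in contact with each other are the other choice for it. With that zero this step has a barrier of 30.7 kcal/mol in electronic energy above the complex of the two partners. From the partners' complex the electronic barrier is 5.3 kcal/mol higher than from the separate molecules. And the free energy with the same zero? This step has a barrier of 32.3 kcal/mol in free energy above the complex of the two partners. The potential imitates ωB97M-V/def2-TZVPD.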